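`COc1cccc([C:1]2=[CH:3][C:4](=[O:9])[C:8](=[O:2])[O:6]2)c1>>COc1cccc([C:1]([CH:3]=[C:4]=[O:9])=[O:6])c1.[C-:8]#[O+:2]`

`FC(F)[C:1]1=[CH:3][C:4](=[O:9])[C:8](=[O:2])[O:6]1>>FC(F)[C:1]([CH:3]=[C:4]=[O:9])=[O:6].[C-:8]#[O+:2]`

Read from left to right, both reactions drawn here are of one class: each is a loss of carbon monoxide from a furan-2,3-dione to an alpha-oxoketene.

Both the 3-methoxyphenyl member and the difluoromethyl member start from one and the same five-membered ring: four carbons and one oxygen, with two neighbouring ring carbonyl groups and one ring carbon-carbon double bond. In the labels of the drawing, the ring runs C1, C3, C4, C8, O6 and back to C1; O9 is the carbonyl oxygen on C4, O2 the carbonyl oxygen on C8, and C3 bears one hydrogen. In both members two bonds break, O6-C8 and C8-C4, and these are the two bonds that hold C8 in the ring. No bond forms between atoms that were apart. Along the remaining chain, O6-C1 rises to a double bond, C3-C1 drops to a single bond, and C4-C3 rises to a double bond. C8 leaves with O2, and the C8-O2 bond, drawn double in the reactant, is drawn triple in the carbon monoxide. The open-chain product keeps C1, C3, C4, O6 and O9: C1 is a ketone carbon, and C3 and C4 with O9 form the ketene end. The one group changed is the group on C1: an aromatic ring attached through a ring carbon in the 3-methoxyphenyl member, and a carbon bearing two fluorines and one hydrogen in the difluoromethyl member. C1 is an atom of neither broken bond; it is bonded to O6, one end of O6-C8, and two of its own bonds change order.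

The zero of both barriers is the reactant at its lowest located minimum; at 1.0 kcal/mol or less a gap counts as too close to call; all barriers here are electronic energies in the gas phase; the energies at both levels rest on the geometries optimised at B3LYP-D3(BJ)/def2-SVP.

At M06-2X/def2-TZVP the barrier is 29.4 kcal/mol for the 3-methoxyphenyl member and 25.2 kcal/mol for the difluoromethyl member: the two lie 4.2 kcal/mol apart, and the difluoromethyl member has the lower barrier.

The barriers at ωB97M-V/def2-TZVP are 28.2 kcal/mol for the 3-methoxyphenyl member and 24.6 kcal/mol for the difluoromethyl member; between the two lies a gap of 3.6 kcal/mol, the difluoromethyl member being the lower.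

The 3-methoxyphenyl member's barrier moves by -1.2 kcal/mol from M06-2X/def2-TZVP to ωB97M-V/def2-TZVP, the difluoromethyl member's by -0.6 kcal/mol: the gap (the difluoromethyl member's barrier less the 3-methoxyphenyl member's) goes from -4.2 kcal/mol to -3.6 kcal/mol and so moves by 0.6 kcal/mol.

For the 345 pairs counted in this class, which 238 reactions make up, 1.2 kcal/mol is the median size of a barrier's move and 0.2 kcal/mol that of a gap's; eight of ten gaps move by 0.6 kcal/mol or less; the order that is called at M06-2X/def2-TZVP, in 196 pairs, stands at ωB97M-V/def2-TZVP in 186, is turned round in none and is too close to call in 10; the count holds this pair too.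

When a further pair of the class is taken up, the gap at ωB97M-V/def2-TZVP is estimated as the gap at M06-2X/def2-TZVP, plus or minus 0.6 kcal/mol in eight cases of ten; against a gap's 0.2 kcal/mol, a barrier's own median move is 1.2 kcal/mol: twice as much or more; none of these numbers says how accurate either level is.

This pair's gap moves by 0.6 kcal/mol, within the 0.6 kcal/mol that eight of ten keep; the order of the two holds, with the difluoromethyl member the lower at M06-2X/def2-TZVP as at ωB97M-V/def2-TZVP.

How often such an estimate holds was counted on some computed cases of the class; for further cases it may hold less often.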